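`O=[N+]([O-])c1ccc([C:7]([O:4][CH2:2][CH:3]=[CH2:9])=[S:1])cc1>>O=[N+]([O-])c1ccc([C:7](=[O:4])[S:1][CH2:9][CH:3]=[CH2:2])cc1`

`CC(C)(C)[C:7]([O:4][CH2:2][CH:3]=[CH2:9])=[S:1]>>CC(C)(C)[C:7](=[O:4])[S:1][CH2:9][CH:3]=[CH2:2]`

The pair shown is made of two reactions of a single class: from left to right as drawn, a [3,3] rearrangement of an O-allylic thiono compound to the S-allylic thiolo compound, drawn as one step each time.

The single change between the two reactions is the group on C7: the 4-nitrophenyl member has a 4-nitrophenyl group there, the tert-butyl member a tert-butyl group. Each reaction has one molecule on the left-hand side and one on the right-hand side, an isomer of it. On the left, C7 bears S1 and O4, and O4 carries an allyl chain by its methylene carbon C2, with C3 in the middle and C9 as the terminal alkene carbon. On the right, the allyl chain is attached to S1 by C9, and C2 is the terminal alkene carbon. For both members, S1-C9 is new on the right and O4-C2 is gone. C7-O4 rises to a double bond and S1-C7 drops to a single bond. C2-C3 rises to a double bond and C3-C9 drops to a single bond. Now the changed group. On both sides of both reactions it sits on C7, an atom whose bonds change. In the 4-nitrophenyl member a ring carbon is the atom bonded to C7, and the nitro group stands para to that ring carbon, three ring bonds from it. In the tert-butyl member the quaternary carbon is the atom bonded to C7, and it bears three methyl groups.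

Reaction energies are ranked with their signs, the more negative being the lower, and not ranked at 1.0 kcal/mol or less apart; a reaction energy is, for both members, the difference between the reactant and the product, each at its lowest located minimum, left-hand side subtracted from right-hand side; the same structures, optimised at B3LYP-D3(BJ)/def2-SVP, are used for both kinds of energy, and the harmonic frequencies come from that level; what is compared throughout is the reaction energy at B3LYP-D3(BJ)/def2-SVP in the gas phase; the conditions behind a free energy are an ideal gas at 1 atm for each molecule, and 298.15 K.

The 4-nitrophenyl member has a reaction energy of -10.5 kcal/mol in electronic energy, the tert-butyl member one of -12.3 kcal/mol: the tert-butyl member is lower in reaction energy by 1.8 kcal/mol.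

In free energy the reaction energy of the 4-nitrophenyl member is -11.5 kcal/mol and that of the tert-butyl member -13.7 kcal/mol, so that the tert-butyl member lies 2.2 kcal/mol lower.

Run the tert-butyl member's reaction forwards and the 4-nitrophenyl member's backwards, on paper: the energy of that exchange is the tert-butyl member's reaction energy less the 4-nitrophenyl member's.

Between electronic energy and free energy the shifts in reaction energy are -1.0 kcal/mol for the 4-nitrophenyl member, -1.4 kcal/mol for the tert-butyl member; the difference between the two changes by 0.4 kcal/mol, from -1.8 kcal/mol to -2.2 kcal/mol.

Within the class (143 counted pairs from 121 reactions), the median sizes are 0.8 kcal/mol for the shift of a reaction energy and 0.5 kcal/mol for the change of a difference; in eight pairs out of ten the change stays at 1.2 kcal/mol or less; a lower member can be named in electronic energy in 64 pairs: in free energy the same member is lower in 47, the other in 1, and the call is too close in 16; that count includes this pair.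

In the case of one more pair from this class, no correction is applied: the difference in electronic energy is taken over in free energy, and eight times out of ten that misses by 1.2 kcal/mol or less; the lower member stays the lower in 47 of 64 pairs that can be ranked; the 0.5 kcal/mol of a difference compares with 0.8 kcal/mol for a reaction energy on its own: larger, though not double; the counts compare one setting with the other and give no verdict on the harmonic treatment.

For this pair the rule is off by 0.4 kcal/mol, a miss within the 1.2 kcal/mol that covers eight pairs in ten; the tert-butyl member stays the lower member, in electronic energy and in free energy.

How often such an estimate holds was counted on some computed cases of the class; for further cases it may hold less often.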